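`C[C:9]1(C)[S:7][CH:5]=[CH:2][CH:1]=[C:6]1C1CC1>>C[C:9](C)=[C:6](C1CC1)/[CH:1]=[CH:2]\[CH:5]=[S:7]`

`C[C:9]1(C)[CH:6]=[CH:1][CH:2]=[CH:5][S:7]1>>C[C:9](C)=[CH:6]/[CH:1]=[CH:2]\[CH:5]=[S:7]`

The pair shown is made of two reactions of a single class: from left to right as drawn, a six-electron ring opening of a 2H-thiopyran, in which the bond from sulfur to the saturated ring carbon breaks, to an open-chain thiocarbonyl compound with a cis middle double bond each time.

The cyclopropyl member and the hydrogen member share their frame: on the left-hand side stands a six-membered ring of one sulfur and five carbons, with two methyl groups on its saturated carbon, and on the right-hand side stands an open chain. In both members that saturated carbon is C9, bonded in the ring to S7 and C6, while S7 is also bonded to C5; the ring double bonds are C2-C5 and C6-C1, and C1-C2 is a single bond between them. The S7-C9 bond breaks, and S7 and C9 become the two ends of the chain. S7-C5 rises to a double bond at the sulfur end, C9-C6 rises to a double bond at the other end, and C1-C2 rises to a double bond in the middle. C6-C1 drops to a single bond, and C2-C5 drops to a single bond. The one group that is changed stands on C6: the cyclopropyl member carries a cyclopropyl group there, the hydrogen member a hydrogen. C6 is itself an atom whose bonds change, and on the left-hand side it is the direct neighbour of C9 in the ring. On the right-hand side the group stands on that same atom, now the carbon of the C9-C6 double bond that is bonded to C1.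

The level B3LYP-D3(BJ)/def2-SVP and the gas phase are common to the four reaction energies; the four numbers rest on the structures optimised at B3LYP-D3(BJ)/def2-SVP, on which the harmonic frequencies are computed at the same level; one definition serves both members: right-hand side less left-hand side, taken between the reactant and the product, each at its lowest located minimum; two reaction energies within 1.0 kcal/mol of each other are too close to call; otherwise the more negative one is named as the lower; each free energy is that of ideal gases at 1 atm and 298.15 K.

The reaction energies in electronic energy are 17.1 kcal/mol (the cyclopropyl member) and 10.9 kcal/mol (the hydrogen member); the difference comes to 6.2 kcal/mol, and the lower value belongs to the hydrogen member.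

In free energy the reaction energy of the cyclopropyl member is 13.5 kcal/mol and that of the hydrogen member 7.8 kcal/mol: a difference of 5.7 kcal/mol, and the hydrogen member lies lower.

On paper, the hydrogen member's reaction forwards and the cyclopropyl member's backwards add up to an exchange, whose energy is the hydrogen member's reaction energy less the cyclopropyl member's.

As the kind of energy changes, the cyclopropyl member's reaction energy shifts by -3.6 kcal/mol, the hydrogen member's by -3.1 kcal/mol; that takes the difference from -6.2 kcal/mol to -5.7 kcal/mol: a change of 0.5 kcal/mol.

For 222 pairs from 205 reactions of the class, by size, reaction energies shift by 2.8 kcal/mol in the median and differences change by 0.3 kcal/mol; eight in ten differences change by no more than 0.6 kcal/mol; a lower member can be named in electronic energy in 181 pairs: in free energy the same member is lower in 171, the other in none, and the call is too close in 10; that count includes this pair.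

Looking ahead to the next pair of this class, take the difference in free energy to be its value in electronic energy: within 0.6 kcal/mol of that value eight times out of ten; in 171 of the 181 ranked pairs the lower member stays the same; the 0.3 kcal/mol of a difference compares with 2.8 kcal/mol for a reaction energy on its own: at least double; the counts compare one setting with the other and give no verdict on the harmonic treatment.

Held against that rule, this pair's difference changes by 0.5 kcal/mol, within the rule's 0.6 kcal/mol; the hydrogen member stays the lower member, in electronic energy and in free energy.

How often such an estimate holds was counted on some computed cases of the class; for further cases it may hold less often.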